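Student: If I quote a barrier for this fragmentation, how much does the number depend on the level I name with it?

Tutor: Begin with the bonds. In `C[C:7](=O)[CH2:5][C@H:4](N)[C:3](N)=O` the methylene carbon C5 is tied to the ketone carbon C7 and to C4, and C4 carries the amino group and the amide carbon C3. The products are `N[CH:4]=[CH2:5]` and `C[C:7](=O)[C:3](N)=O`. To get there, C4-C3 breaks and C5-C7 breaks, while C3-C7 forms as the new bond between the two carbonyl carbons. What remains between the departing groups is C4-C5, which rises to a double bond. The two carbonyl groups leave neighbouring carbons and join each other. The written reaction is `C[C:7](=O)[CH2:5][C@H:4](N)[C:3](N)=O>>N[CH:4]=[CH2:5].C[C:7](=O)[C:3](N)=O`.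

At the saddle point the reacting atoms C3, C4, C5 and C7 form a ring of four atoms. That saddle point, and the minima on both sides of it, were optimised at B3LYP-D3(BJ)/def2-SVP in the gas phase. Every other level enters as a single point on those structures.

Now the open questions. What does the dispersion term do to the height of this step? What does the change to the other named level do to it? And how high is the barrier at each of them?

An energy needs its convention. Here it is: barriers are counted from the minimum at the reactant end of the path; unless something else is named they are given in electronic energy, in the gas phase, at B3LYP-D3(BJ)/def2-SVP.

Take the dispersion term by itself to start with: at B3LYP-D3(BJ)/def2-SVP, in electronic energy, the D3(BJ) dispersion term lowers the barrier, counted from the minimum at the reactant end of the path, by 1.6 kcal/mol.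

Next comes the change of level away from the one that gave the structures: going from B3LYP-D3(BJ)/def2-SVP to ωB97M-V/def2-TZVP//B3LYP-D3(BJ)/def2-SVP, in electronic energy in the gas phase, raises the barrier, counted from the minimum at the reactant end of the path, by 4.2 kcal/mol.

With both shifts in hand you can read the heights themselves, and whichever you quote, quote its level with it: the barrier in electronic energy above the minimum at the reactant end of the path in the gas phase, always with the saddle point and the minima on both sides as optimised at B3LYP-D3(BJ)/def2-SVP, comes to 62.1 kcal/mol at B3LYP-D3(BJ)/def2-SVP, 63.7 kcal/mol at B3LYP/def2-SVP and 66.3 kcal/mol at ωB97M-V/def2-TZVP.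

There is also the energy of the products against the starting molecule. On the geometry's own level the calculation finds a reaction energy of 17.9 kcal/mol in electronic energy between the minima at the two ends of the path at B3LYP-D3(BJ)/def2-SVP in the gas phase.

Leaving the dispersion term out, the same two minima show a reaction energy of 17.3 kcal/mol in electronic energy between the minima at the two ends of the path at B3LYP/def2-SVP//B3LYP-D3(BJ)/def2-SVP in the gas phase.

For the remaining level the single points yield a reaction energy of 20.7 kcal/mol in electronic energy between the minima at the two ends of the path at ωB97M-V/def2-TZVP//B3LYP-D3(BJ)/def2-SVP in the gas phase.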